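In the step `CC[C@H:7](COC)[C:6](=O)[N:1]=[N+:5]=[N-:2]>>CC[C@H:7](COC)[N:1]=[C:6]=O.[N:5]#[N:2]`, which bonds have to be made and broken, and what stands at the reacting atoms? As drawn, from left to right, this step is a Curtius rearrangement. C7-N1 has to form, and C7-C6 and N1-N5 have to break. The reactant `CC[C@H:7](COC)[C:6](=O)[N:1]=[N+:5]=[N-:2]` is an acyl azide. Its carbonyl carbon C6 carries the oxygen by a double bond and has two single bonds, one to C7 and one to N1. N1 heads a chain of three nitrogens, N1, N5 and N2, drawn with a double bond between each neighbouring pair, a formal positive charge on N5 and a formal negative charge on N2. C7 is a stereocentre: besides C6 it carries a hydrogen, an ethyl group and a methoxymethyl group. These three substituents stay on C7 on both sides of the arrow, and C7 has the same stereo mark in both drawn structures, with N1 in the place that C6 holds in the reactant. The products are `CC[C@H:7](COC)[N:1]=[C:6]=O`, an isocyanate, and `[N:5]#[N:2]`, dinitrogen. In the isocyanate, the new bond joins C7 to N1, and C6-N1 rises to a double bond, which leaves C6 bearing N1 and its oxygen, each by a double bond. In dinitrogen, N5-N2 rises to a triple bond, and the formal charges of the azide chain are gone. Counted from the reactant at its lowest located minimum: electronic energies, gas phase, geometries from B3LYP-D3(BJ)/def2-SVP throughout. 34.7 kcal/mol at B3LYP-D3(BJ)/def2-SVP, 29.6 kcal/mol at B3LYP-D3(BJ)/def2-TZVP: this step's barrier moves by -5.1 kcal/mol between the two. That move has a median of -5.7 kcal/mol in its class (211 steps computed alike) and runs from -6.8 kcal/mol to -5.2 kcal/mol in eight of ten: this step lies over the upper end of that span. The barrier at B3LYP-D3(BJ)/def2-SVP with the class's median added came within 1.1 kcal/mol of the barrier at B3LYP-D3(BJ)/def2-TZVP in eight of ten or more of these steps: allow for as much on a next step of the class. For this step the sum is 29.0 kcal/mol and the barrier at B3LYP-D3(BJ)/def2-TZVP 29.6 kcal/mol: 0.6 kcal/mol apart, within the allowance; the allowance is the longer of the span's two sides, so a step beyond the span's nearer end can still lie within the allowance; with nothing added the two barriers lie 5.1 kcal/mol apart; this step is itself among the 211 steps counted.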